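`[CH:2]#[N+:5][CH2-:7].C[C:1](C)=[CH:8]C=O>>C[C:1]1(C)[CH2:7][N:5]=[CH:2][C@H:8]1C=O`

`[CH:2]#[N+:5][CH2-:7].C[C:1](C)=[CH:8]C#N>>C[C:1]1(C)[CH2:7][N:5]=[CH:2][C@@H:8]1C#N`

As drawn, from left to right, either reaction is a 1,3-dipolar cycloaddition of a nitrile ylide to an alkene.

The formyl member and the cyano member start from the same nitrile ylide, a chain of three atoms: C2 carries one hydrogen and is triple-bonded to the positively charged N5, and N5 is joined to C7, a negatively charged methylene carbon. The alkene has the same frame in each: C1 carries two methyl groups and is double-bonded to C8, which carries one hydrogen. In both members two bonds form, C2-C8 and C7-C1, and no bond breaks. C8-C1 drops to a single bond, and C2-N5 drops to a double bond. The one group that is changed sits directly on C8, an atom that gains a bond: a formyl group in the formyl member, a cyano group in the cyano member. Each product is a five-membered ring of C1, C7, N5, C2 and C8 with one carbon-nitrogen double bond, the two methyl groups on C1 and the changed group on C8.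

The geometries come from B3LYP-D3(BJ)/def2-SVP for both levels; no lower barrier is named where the two lie within 1.0 kcal/mol; the kind of energy and the medium stay the same throughout: electronic energy, in the gas phase; the zero of both barriers is the separated molecules. The barriers at M06-2X/def2-TZVP are 5.8 kcal/mol for the formyl member and 8.7 kcal/mol for the cyano member; the formyl member's is the lower by 2.9 kcal/mol. The formyl member's barrier stands at 5.9 kcal/mol and the cyano member's at 8.7 kcal/mol at ωB97M-V/def2-TZVP; the gap is 2.8 kcal/mol, and the lower barrier is the formyl member's. Between M06-2X/def2-TZVP and ωB97M-V/def2-TZVP the two barriers move by +0.1 kcal/mol (the formyl member) and 0.0 kcal/mol (the cyano member); with its sign, as the cyano member's barrier less the formyl member's, the gap reads +2.9 kcal/mol and then +2.8 kcal/mol: a move of 0.1 kcal/mol. For the 72 pairs counted in this class, which 93 reactions make up, a gap moves by 0.2 kcal/mol in the median where a barrier moves by 0.3 kcal/mol (sizes alone), and by 0.4 kcal/mol or less in eight pairs of ten; where the gap is called at M06-2X/def2-TZVP, in 62 pairs, the order holds at ωB97M-V/def2-TZVP in 59, turns in none and is too close to call in 3; this pair is one of those counted. As for a further pair of this class, the gap at M06-2X/def2-TZVP stands for the gap at ωB97M-V/def2-TZVP, give or take 0.4 kcal/mol in eight cases of ten; a barrier by itself moves by 0.3 kcal/mol in the median, more than a gap (0.2 kcal/mol) but less than twice as far; these numbers are on the change of level alone, not on how true either level is. For this pair the gap's move is 0.1 kcal/mol: within the 0.4 kcal/mol of eight in ten; the order of the two holds, with the formyl member the lower at M06-2X/def2-TZVP as at ωB97M-V/def2-TZVP.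

How often such an estimate holds was counted on some computed cases of the class; for further cases it may hold less often.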